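`CC[C@H]1CC[CH2:4][O:6]1`

Start with the bonds. C4-H4a breaks. C4-H4b breaks. H4a-H4b forms. Both hydrogens sit on the same carbon, so the reacting atoms C4, H4a and H4b make a ring of three atoms. I write the step out: `CC[C@H]1CC[CH2:4][O:6]1>>CC[C@H]1CC[C-:4]=[O+:6]1.[H][H]`.

What sits next to C4? The ring oxygen O6 on one side, a ring methylene on the other. The ethyl group hangs on the ring carbon on the other side of O6. In the product, C4 is drawn with a negative charge, O6 with a positive one, and a double bond between them.

What would one expect from the structures alone? The forecaster read the product as a cyclic carbene, with the oxygen lone pair expected to feed the empty orbital on the carbon. It reasoned that this donation should bring the cost down from what a plain alkane carbon would need. It expected the ethyl group to do nothing. For the geometry it expected an uneven picture: one of the two bonds from the carbon to its hydrogens stretched a lot, the other moderately, the two hydrogens already close. It took H4a as the hydrogen whose link to the carbon should be the more broken, and so expected that breaking bond to be further along than the new bond between the two hydrogens.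

Now the saddle point, with its geometry at B3LYP-D3(BJ)/def2-SVP in the gas phase. The calculation gives H4a-H4b at 0.98 Å and C4-H4a at 1.26 Å and C4-H4b at 1.87 Å at the transition state. Which hydrogen has moved out? C4-H4b at the transition state, 1.87 Å, is longer than C4-H4a, 1.26 Å. So the guess that C4-H4a would be the more broken of the two does not hold. On the new bond, the blind forecast of 0.95 Å for H4a-H4b at the transition state came out 0.03 Å too short, which counts as a hit. On the stretched bond, the forecast of 1.45 Å for C4-H4a came out 0.19 Å too long.

How far has each bond come? C4-H4a has come 40% of the way from its reactant to its product Wiberg bond order, and H4a-H4b has come 38% of the way from its reactant to its product Wiberg bond order. For the other hydrogen, C4-H4b has come 51% of the way from its reactant to its product Wiberg bond order. On the comparison, the blind forecast that C4-H4a would be further along than H4a-H4b at the transition state does not hold: at the transition state C4-H4a and H4a-H4b are about equally far along. Where does that place the saddle point? This is a central transition state.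

Does the oxygen take part? This level gives C4-O6 with a Wiberg bond order (IAO basis) of 1.27 at the transition state.

Now the energy. This level gives a barrier of 83.7 kcal/mol in electronic energy above the minimum at the reactant end of the path at B3LYP/def2-SVP//B3LYP-D3(BJ)/def2-SVP in the gas phase. The step ends at a reaction energy of 70.9 kcal/mol in electronic energy between the minima at the two ends of the path at B3LYP/def2-SVP//B3LYP-D3(BJ)/def2-SVP in the gas phase. On the height, the blind forecast of 84.0 kcal/mol for the barrier in electronic energy above the minimum at the reactant end of the path at B3LYP/def2-SVP//B3LYP-D3(BJ)/def2-SVP in the gas phase came out 0.3 kcal/mol too high, which counts as a hit.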